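A forecaster of this step could see the structures, the bonds that change, the level of theory and the medium; it could see no number of the calculation. The reaction as drawn is `C#[C:2][C@@H:5](N)[C@H:8](C)[NH:9]N>>C#[C:2][C@H:8](C)[C@@H:5](N)[NH:9]N`. In the reactant, C5 carries the alkynyl carbon C2 and an amino group, and its neighbour C8 carries a methyl group and the hydrazino nitrogen N9. In the product, C2 stands on C8 and N9 stands on C5, beside the amino group. Two bonds form, C8-C2 and C5-N9, and two bonds break, C5-C2 and C8-N9. The single bond between C5 and C8 stands in both structures, so the two groups trade places across it.

The forecaster reasoned that all four changes would run in one concerted event. The forecaster pictured a double shift of both groups across that one carbon-carbon bond. The forecaster argued that the barrier should exceed those of ordinary pericyclic steps because the transition state could draw on no closed loop of the usual sort. The forecaster thought that the amino group on C5 should donate into the centre left by the departing C2. It expected the alkynyl group to migrate well because its pi system could bridge. It also expected a lone pair on the hydrazino nitrogen to bridge toward C5. The forecaster concluded that this help would stay too weak to bring the barrier into an ordinary range. The forecaster assumed that the two ends of the path would lie close in energy. It reasoned that such a balance and a symmetric-looking exchange should give a central transition state. It expected the breaking C5-C2 bond and the forming C5-N9 bond to be stretched to one and the same length.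

Energies come next, and energies are given in electronic energy at ωB97M-V/def2-TZVP//B3LYP-D3(BJ)/def2-SVP in the gas phase, unless something else is named, and a barrier is counted from the minimum at the reactant end of the path. For the exchange across C5 and C8 the calculation gives a barrier of 80.5 kcal/mol in electronic energy above the minimum at the reactant end of the path at ωB97M-V/def2-TZVP//B3LYP-D3(BJ)/def2-SVP in the gas phase. The blind forecast of 58.0 kcal/mol for the barrier in electronic energy above the minimum at the reactant end of the path at ωB97M-V/def2-TZVP//B3LYP-D3(BJ)/def2-SVP in the gas phase lies 22.5 kcal/mol under the calculated value. The energy balance of the whole step comes to a reaction energy of -4.1 kcal/mol in electronic energy between the minima at the two ends of the path at ωB97M-V/def2-TZVP//B3LYP-D3(BJ)/def2-SVP in the gas phase. At this level the step runs further downhill than the forecaster assumed in placing the two ends close in energy.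

The geometry of the saddle point comes next, beginning at C5. The link to the alkynyl carbon runs from a C5-C2 distance of 1.47 Å at the reactant end of the path to a C5-C2 distance of 2.81 Å at the transition state. The forecast of 2.05 Å for C5-C2 is 0.76 Å shorter than the calculated value. Set against a C5-N9 distance of 1.46 Å at the product end of the path, the new link from N9 has a C5-N9 distance of 1.56 Å at the transition state. The forecast of 2.05 Å for C5-N9 is 0.49 Å longer than the calculated value. Two bonds at C8 remain. The link to N9 runs from a C8-N9 distance of 1.46 Å at the reactant end of the path to a C8-N9 distance of 1.67 Å at the transition state. The incoming alkynyl carbon stands with a C8-C2 distance of 2.59 Å, set against a C8-C2 distance of 1.47 Å at the product end of the path. The saddle point has a single imaginary frequency of 367i cm-1. Of the stretching of the four forming and breaking bonds in the imaginary mode, C8-C2 makes up 57%, and of the stretching of the four forming and breaking bonds in the imaginary mode, C8-N9 makes up 41%.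

As for the terms used next, by bond order is meant the Wiberg bond order in the IAO basis, by charge the IAO charge, at B3LYP-D3(BJ)/def2-SVP. The alkynyl carbon goes from a charge of -0.05 e on C2 at the reactant end of the path to a charge of -0.51 e on C2 at the transition state. The path takes the migrating nitrogen from a charge of -0.32 e on N9 at the reactant end of the path to a charge of -0.13 e on N9 at the transition state. The bond order of C5-C2 at the transition state, 0.01, is smaller than that of C8-N9, 0.67, and the bond order of C5-N9 at the transition state, 0.78, is larger than that of C8-C2, 0.12. In terms of progress, C5-C2 stands at 100% of its change in bond order at the transition state, and C5-N9 stands at 77% of its change in bond order. C8-N9 stands at 34% of its change in bond order, and C8-C2 stands at 11% of its change in bond order. Along the path C5-C2 changes before C5-N9, and along the path the bonds change in one stage. The four forming and breaking bonds have made 55% of their change in bond order on average at the transition state. As for the position of the saddle point on the path, the blind forecast that the transition state would be central holds: the transition state is central.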